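`CC[C:7]#[N+:2][O-:6].C1CC1[C:3]#[CH:9]`

Before anything moves, we look at what hangs on the reacting atoms. On one side an ethyl group sits on C7, and C7 is triply bonded to N2, which carries a formal plus charge and is joined to O6, which carries a formal minus charge. On the other side a cyclopropyl group, a ring of three carbons, sits on C3, and C3 is triply bonded to C9, which bears a hydrogen. We write the step out: `CC[C:7]#[N+:2][O-:6].C1CC1[C:3]#[CH:9]>>CC[c:7]1[n:2][o:6][cH:9][c:3]1C1CC1`. Two bonds form, C7-C3 and O6-C9, and in the drawn product C7, N2, O6, C9 and C3 make up a ring of five atoms, with the ethyl group on C7 and the cyclopropyl group on C3. The step drawn here, read from left to right, is a 1,3-dipolar cycloaddition of a nitrile oxide to an alkyne.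

We locate the saddle point and the minima on both sides at B3LYP-D3(BJ)/def2-SVP, and each further level we take up is a single point on those structures. How high is the barrier at the level of the geometry, and what is the energy of the whole step? What does each further level give for those two numbers?

The level is B3LYP-D3(BJ)/def2-SVP in the gas phase, the energies are given in electronic energy and a barrier is counted from the separated molecules, unless something else is named. The calculation gives a 12.2 kcal/mol barrier at B3LYP-D3(BJ)/def2-SVP in the gas phase, in electronic energy, above the separated molecules. For the whole step we write down a reaction energy of -79.3 kcal/mol at B3LYP-D3(BJ)/def2-SVP in the gas phase, in electronic energy, between the separate, relaxed molecules of the two sides.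

Now we keep the dispersion term and turn to the other basis set on our list. Here the board carries a 10.7 kcal/mol barrier at B3LYP-D3(BJ)/6-31G(d)//B3LYP-D3(BJ)/def2-SVP in the gas phase, in electronic energy, above the separated molecules. The whole step comes to a reaction energy of -83.0 kcal/mol at B3LYP-D3(BJ)/6-31G(d)//B3LYP-D3(BJ)/def2-SVP in the gas phase, in electronic energy, between the separate, relaxed molecules of the two sides. In electronic energy in the gas phase, the change from B3LYP-D3(BJ)/def2-SVP to B3LYP-D3(BJ)/6-31G(d)//B3LYP-D3(BJ)/def2-SVP lowers the barrier, counted from the separated molecules, by 1.5 kcal/mol.

Next we take the dispersion term away and return to the basis set of the geometry. In the calculation we now have a 19.0 kcal/mol barrier at B3LYP/def2-SVP//B3LYP-D3(BJ)/def2-SVP in the gas phase, in electronic energy, above the separated molecules. For the whole step we note a reaction energy of -72.5 kcal/mol at B3LYP/def2-SVP//B3LYP-D3(BJ)/def2-SVP in the gas phase, in electronic energy, between the separate, relaxed molecules of the two sides. At B3LYP-D3(BJ)/def2-SVP, in electronic energy, the D3(BJ) dispersion term lowers the barrier, counted from the separated molecules, by 6.8 kcal/mol.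

One pairing remains on our list: the dispersion term stays away and the other basis set returns. The saddle point now stands at a 17.5 kcal/mol barrier at B3LYP/6-31G(d)//B3LYP-D3(BJ)/def2-SVP in the gas phase, in electronic energy, above the separated molecules. In electronic energy in the gas phase, the change from B3LYP-D3(BJ)/def2-SVP to B3LYP/6-31G(d)//B3LYP-D3(BJ)/def2-SVP raises the barrier, counted from the separated molecules, by 5.3 kcal/mol. The whole step there has a reaction energy of -76.1 kcal/mol at B3LYP/6-31G(d)//B3LYP-D3(BJ)/def2-SVP in the gas phase, in electronic energy, between the separate, relaxed molecules of the two sides.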